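The ring of atoms in which the bonds change holds five reacting atoms at the saddle point, and it belongs to this reaction: `[CH:6]#[N+:7][NH-:8].COc1ccc([C:9]#[CH:4])cc1>>COc1ccc(-[c:9]2[cH:6][n:7][nH:8][cH:4]2)cc1`. The step drawn here, read from left to right, is a 1,3-dipolar cycloaddition of a nitrile imine to an alkyne.

What is the first molecule? It is a chain of three heavy atoms. Carbon C6 bears one hydrogen and is joined by a triple bond to N7. N7 carries the formal positive charge and is joined by a single bond to N8. N8 bears one hydrogen and carries the formal negative charge. Each end of the chain bears hydrogen alone.

What is the second molecule? The alkyne has its triple bond between C9 and C4. C4 is the terminal carbon and bears one hydrogen. C9 bears a benzene ring, and that ring carries a methoxy group at the position para to C9.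

Which atoms are joined? The two ends of the chain meet the two ends of the alkyne. C6 meets C9, the carbon with the benzene ring, and C6-C9 is a new bond. N8 meets C4, the carbon with the hydrogen, and N8-C4 is a new bond. Two bonds form in this step, and none breaks.

What becomes of the bonds already there? C6-N7 and C9-C4 are drawn as triple bonds on the left, and on the right each is a bond of the new ring. N7-N8 is drawn as a single bond on the left and stands in that ring on the right.

What is new in the product? A five-membered ring of three carbons and two adjacent nitrogens is new, and the structure as drawn is neutral. N7 bears its two ring bonds alone, C6, C4 and N8 each bear one hydrogen, and C9 bears the benzene ring.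

Counted from the separated molecules; in this class two molecules meet at the saddle point; all at B3LYP-D3(BJ)/def2-SVP in the gas phase, the geometries and harmonic frequencies too. The energy that vibrations keep at absolute zero, the zero-point energy, differs between starting point and saddle point: that difference is added. This reaction's barrier: 7.9 kcal/mol in electronic energy, 8.8 kcal/mol with zero-point energy; the correction is +0.9 kcal/mol. In the 108 reactions counted for this class the median correction is +0.8 kcal/mol, four in five from +0.5 kcal/mol to +1.1 kcal/mol. A margin of 0.3 kcal/mol around the electronic barrier plus 0.8 kcal/mol took in at least four in five of these reactions: keep it for a further reaction. 7.9 kcal/mol plus 0.8 kcal/mol makes 8.7 kcal/mol; computed: 8.8 kcal/mol; the gap, 0.1 kcal/mol, lies inside the margin.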